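`O=[CH:7][CH2:3][C@H:5]1C[NH:9]1`

One bond has to be made, C7-N9, which forms, and two have to go: C7-C3 breaks and C5-N9 breaks. C3-C5 between them rises to a double bond. The starting structure `O=[CH:7][CH2:3][C@H:5]1C[NH:9]1` shows how these atoms are linked. The formyl carbon C7 carries a methylene group, C3, and C3 is attached to C5, a carbon of the three-membered ring that also holds the nitrogen N9 and one further methylene carbon. C7 is thus joined to N9 through C3 and C5. In the product `O=[CH:7][NH:9]C[CH:5]=[CH2:3]` the formyl group stands on N9, the three-membered ring is open, and C3 and C5 make up a terminal vinyl group that is tied to N9 only through the former ring methylene. The formyl group therefore moves from carbon to nitrogen in the same step in which the small ring opens. At the saddle point the reacting atoms C7, C3, C5 and N9 form a ring of four atoms. The geometries of the saddle point and of the minima on both sides were optimised at B3LYP-D3(BJ)/def2-SVP, and any other level enters as a single point on those structures. How high is the barrier for such a transfer, what does the opening of the ring give back, and how does each number depend on the level that is named with it? For what follows, energies are given in electronic energy at B3LYP-D3(BJ)/def2-SVP in the gas phase, unless something else is named, and a barrier is counted from the minimum at the reactant end of the path. At the geometry's own level the calculation finds a barrier in electronic energy above the minimum at the reactant end of the path at B3LYP-D3(BJ)/def2-SVP in the gas phase that comes to 47.2 kcal/mol. The product side of the path lies at a -26.2 kcal/mol reaction energy in electronic energy between the minima at the two ends of the path at B3LYP-D3(BJ)/def2-SVP in the gas phase. What remains when the dispersion term is left out? The result is a barrier in electronic energy above the minimum at the reactant end of the path at B3LYP/def2-SVP//B3LYP-D3(BJ)/def2-SVP in the gas phase that comes to 47.5 kcal/mol, accompanied by a -26.7 kcal/mol reaction energy in electronic energy between the minima at the two ends of the path at B3LYP/def2-SVP//B3LYP-D3(BJ)/def2-SVP in the gas phase. Put as a shift, at B3LYP-D3(BJ)/def2-SVP, in electronic energy, the D3(BJ) dispersion term moves the barrier, counted from the minimum at the reactant end of the path, by 0.3 kcal/mol, which counts as about the same. The remaining level differs in both its functional and its basis set. Its single points yield a barrier in electronic energy above the minimum at the reactant end of the path at ωB97M-V/def2-TZVP//B3LYP-D3(BJ)/def2-SVP in the gas phase that comes to 50.1 kcal/mol. For the two ends of the path they yield a -21.9 kcal/mol reaction energy in electronic energy between the minima at the two ends of the path at ωB97M-V/def2-TZVP//B3LYP-D3(BJ)/def2-SVP in the gas phase. Against the geometry's own level, in electronic energy in the gas phase, the change from B3LYP-D3(BJ)/def2-SVP to ωB97M-V/def2-TZVP//B3LYP-D3(BJ)/def2-SVP raises the barrier, counted from the minimum at the reactant end of the path, by 2.9 kcal/mol.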